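`[CH:8]#[N+:6][CH2-:4].N#CC[CH:2]=[CH2:3]`

What does exchanging the cyanomethyl group on C2 for a methoxy group do to the barrier and to the transition state of this ring closure?

The bonds to make in `[CH:8]#[N+:6][CH2-:4].N#CC[CH:2]=[CH2:3]>>N#CC[C@H:2]1[CH:8]=[N:6][CH2:4][CH2:3]1` and in `[CH:8]#[N+:6][CH2-:4].CO[CH:2]=[CH2:3]>>CO[C@@H:2]1[CH:8]=[N:6][CH2:4][CH2:3]1` are C8-C2 and C4-C3, and none has to break as drawn. C2-C3 drops to a single bond. The reagent `[CH:8]#[N+:6][CH2-:4]` is common to both members: its nitrogen N6 carries a formal positive charge, its methylene carbon C4 a formal negative charge, and its terminal carbon C8 is triply bonded to N6. In each product N6 is doubly bonded to C8 and singly bonded to C4. The new ring is five-membered and holds one nitrogen.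

The change sits on C2, an atom that gains a bond. In the cyanomethyl member C2 carries a methylene group bearing the cyano group; in the methoxy member it carries an oxygen bearing a methyl group. C3, next to the changed position, carries hydrogens alone in both members.

Three questions are open. How high is each barrier? Does the change at C2 pull C8-C2 away from C4-C3 at the transition state? Where does each step end?

What follows is electronic energy at ωB97M-V/def2-TZVP on geometries from B3LYP-D3(BJ)/def2-SVP in the gas phase, with each barrier counted from the separated molecules, wherever nothing else is named. Computed for this pair, going from the cyanomethyl member to the methoxy member raises the barrier in electronic energy above the separated molecules at ωB97M-V/def2-TZVP//B3LYP-D3(BJ)/def2-SVP in the gas phase by 6.5 kcal/mol, from 5.0 kcal/mol to 11.5 kcal/mol.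

Now the two transition states. The bond orders are of Wiberg's kind, in the IAO basis, at B3LYP-D3(BJ)/def2-SVP. The group stands on C2. The bond to look at next is C8-C2, with C4-C3 beside it. At the transition state of the cyanomethyl member, C4-C3 and C8-C2 are about equally far along, and at the transition state of the methoxy member, C4-C3 and C8-C2 are about equally far along. Across the pair, the two members are about the same in the mean share of their change in bond order that the two forming bonds have made, the share of its change in bond order that C8-C2 has made, the share of its change in bond order that C4-C3 has made and the synchronicity, all at the transition state. Along the path, the transition state is early in both members.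

At the end of the step, with the five-membered ring closed, the reaction energy in electronic energy between the separate, relaxed molecules of the two sides at ωB97M-V/def2-TZVP//B3LYP-D3(BJ)/def2-SVP in the gas phase for the cyanomethyl member, -76.2 kcal/mol, is lower than that for the methoxy member, -71.2 kcal/mol.

Finally, in the calculation the barrier in electronic energy above the separated molecules at B3LYP-D3(BJ)/def2-SVP in the gas phase for the methoxy member, 8.9 kcal/mol, is higher than that for the cyanomethyl member, 2.4 kcal/mol.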